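In `C[N-:6][N+:3]#[C:7]c1ccc(F)cc1`, C7 carries a para-fluorophenyl ring, and N6, the atom with the formal negative charge, carries a methyl group. N3 stands between them, bears the formal positive charge and has no substituent. In `C[N:4]=[CH2:8]`, N4 bears a methyl group and C8 is a methylene end. The step as drawn is `C[N-:6][N+:3]#[C:7]c1ccc(F)cc1.C[N:4]=[CH2:8]>>C[N:6]1[N:3]=[C:7](c2ccc(F)cc2)[N:4](C)[CH2:8]1`. As drawn, from left to right, this step is a 1,3-dipolar cycloaddition of a nitrile imine to an imine. Two bonds form: C7-N4 joins the aryl-bearing carbon to the methyl-bearing imine nitrogen, and N6-C8 joins the other methyl-bearing nitrogen to the methylene end. N4-C8 drops to a single bond, and C7-N3, drawn triple on the left, is drawn double on the right. The atoms N6, N3, C7, N4 and C8 make up the five-membered ring of the product.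

How high is the saddle point between the separated molecules and this ring? Is that height a single number, or does it move with the kind of energy quoted? Barriers are counted from the separated molecules; unless something else is named they are given in electronic energy, in the gas phase, at ωB97M-V/def2-TZVP//B3LYP-D3(BJ)/def2-SVP. On this footing the step faces a barrier in electronic energy above the separated molecules at ωB97M-V/def2-TZVP//B3LYP-D3(BJ)/def2-SVP in the gas phase that comes to 4.7 kcal/mol.

What does zero-point energy do to this number? The same saddle point then stands at a barrier in electronic energy with zero-point energy above the separated molecules at ωB97M-V/def2-TZVP//B3LYP-D3(BJ)/def2-SVP in the gas phase that comes to 5.7 kcal/mol. The enthalpy of activation is the heat content of the saddle point minus that of the separated molecules at constant pressure, with vibrational, rotational and translational energy included. The calculation arrives at a barrier in enthalpy above the separated molecules at ωB97M-V/def2-TZVP//B3LYP-D3(BJ)/def2-SVP in the gas phase that comes to 5.3 kcal/mol. Going from electronic energy to enthalpy at B3LYP-D3(BJ)/def2-SVP in the gas phase moves the barrier, counted from the separated molecules, by 0.6 kcal/mol, which counts as about the same.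

What happens once free energy is the measure? The step now shows a barrier in free energy (harmonic, 1 atm) above the separated molecules at ωB97M-V/def2-TZVP//B3LYP-D3(BJ)/def2-SVP in the gas phase that comes to 17.7 kcal/mol. Going from electronic energy to free energy (harmonic, 1 atm) at B3LYP-D3(BJ)/def2-SVP in the gas phase raises the barrier, counted from the separated molecules, by 13.0 kcal/mol. And the treatment of the low modes? Here the saddle point carries a barrier in free energy (low modes after Grimme, 1 atm) above the separated molecules at ωB97M-V/def2-TZVP//B3LYP-D3(BJ)/def2-SVP in the gas phase that comes to 18.3 kcal/mol. Does the standard state move the number again? The harmonic treatment now yields a barrier in free energy (harmonic, 1 M) above the separated molecules at ωB97M-V/def2-TZVP//B3LYP-D3(BJ)/def2-SVP in the gas phase that comes to 15.8 kcal/mol. The Grimme treatment of the low modes yields a barrier in free energy (low modes after Grimme, 1 M) above the separated molecules at ωB97M-V/def2-TZVP//B3LYP-D3(BJ)/def2-SVP in the gas phase that comes to 16.4 kcal/mol. Going from electronic energy to free energy (low modes after Grimme, 1 M) at B3LYP-D3(BJ)/def2-SVP in the gas phase raises the barrier, counted from the separated molecules, by 11.7 kcal/mol.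

Where does the step lead? The path ends with a -60.5 kcal/mol reaction energy in electronic energy between the minima at the two ends of the path at ωB97M-V/def2-TZVP//B3LYP-D3(BJ)/def2-SVP in the gas phase. The step shows a -52.5 kcal/mol reaction energy in electronic energy between the minima at the two ends of the path at B3LYP-D3(BJ)/def2-SVP in the gas phase.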